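Let us put on the board what the forecaster could see, and what not. It had the drawn reaction, `C[CH2:8][C@@H:2](N)[C:3](N)=O>>C/[CH:8]=[CH:2]\N.N[CH:3]=O`, the list of bonds that change, the level and the medium. It had no geometry, no energy and no bond order from any calculation.

We read the drawing ourselves for a moment. The reactant `C[CH2:8][C@@H:2](N)[C:3](N)=O` carries an amino group on C2 and a primary amide group whose carbonyl carbon is C3. C8 is the methylene carbon next to C2, and H8 is one of its hydrogens. C3-H8 forms, C8-H8 breaks and C2-C3 breaks. C2-C8 rises to a double bond. What leaves is `C/[CH:8]=[CH:2]\N` on one side and `N[CH:3]=O` on the other, with H8 now on the carbonyl carbon. The reacting atoms C8, H8, C3 and C2 form a ring of four atoms at the transition state.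

Now the forecaster's line of thought. The forecaster reasoned that a hydrogen passing across a four-atom ring would find poor orbital overlap. It reasoned that the hydrogen would sit between two carbons that are themselves moving apart, and that nothing in the cyclic array would offer special stabilisation. The barrier was therefore expected to be very high, of the kind the forecaster associated with thermal four-centre eliminations from saturated molecules. The forecaster thought the amino group on C2 would help somewhat through its lone pair, and that the amide nitrogen would soften C3 as the place where the hydrogen lands. Neither effect was expected to change the basic difficulty of the four-centre geometry.

For the geometry, the forecaster pictured the hydrogen roughly midway between its two carbons. The new bond to C3 was expected to be slightly the longer of the two, since the forecaster thought the bond to a still trigonal carbon would be only partly made. With the bonds expected to be partly made and partly broken in like measure, the forecaster judged that the transition state would be central.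

We turn to the optimised saddle point, and we take the hydrogen's two contacts in turn. On the side of the carbonyl carbon the structure has C3-H8 measuring 1.25 Å at the transition state; the forecast of 1.45 Å for C3-H8 was 0.20 Å too long. On the side of the methylene carbon we find C8-H8 measuring 1.60 Å, against C8-H8 measuring 1.10 Å at the reactant end of the path. The blind forecast of 1.40 Å for C8-H8 at the transition state was 0.20 Å too short. The carbon-carbon bond that has to go shows C2-C3 measuring 1.73 Å, and it started from C2-C3 measuring 1.54 Å at the reactant end of the path.

Lengths are one measure; bond orders are another. A word on terms: by bond order is meant the Wiberg bond order in the IAO basis, by charge the IAO charge, at B3LYP-D3(BJ)/def2-SVP. For the hydrogen's arrival, C3-H8 has covered 66% of the way to its product bond order at the transition state, and for its departure, C8-H8 has covered 73% of the way to its product bond order. For the cleavage of the skeleton, C2-C3 has covered 29% of the way to its product bond order. As for the sequence, along the path C8-H8 changes before C2-C3, and along the path C3-H8 changes before C2-C3. Over the set, the three forming and breaking bonds have made 56% of their change in bond order on average at the transition state, and the calculation assigns a synchronicity of 0.76 at the transition state. On where the saddle point lies along the way: the blind forecast that the transition state would be central holds: this is a central transition state.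

That leaves the height of the climb. The convention comes before the number: what follows is electronic energy at ωB97M-V/def2-TZVP on geometries from B3LYP-D3(BJ)/def2-SVP in the gas phase wherever nothing else is named, with each barrier counted from the minimum at the reactant end of the path. The two ends of the path are separated by a 20.9 kcal/mol reaction energy in electronic energy between the minima at the two ends of the path at ωB97M-V/def2-TZVP//B3LYP-D3(BJ)/def2-SVP in the gas phase. For the four-atom ring itself the calculation returns a barrier of 97.3 kcal/mol in electronic energy above the minimum at the reactant end of the path at ωB97M-V/def2-TZVP//B3LYP-D3(BJ)/def2-SVP in the gas phase. The blind forecast of 75.0 kcal/mol for the barrier in electronic energy above the minimum at the reactant end of the path at ωB97M-V/def2-TZVP//B3LYP-D3(BJ)/def2-SVP in the gas phase was 22.3 kcal/mol too low.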